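Question: along what path, and over what barrier, does the reaction `C[C:5]1=[C:3](C=O)[C@@:2]2(Cl)[C:4](=O)[O:8][C@@H:6]1[CH:9]=[CH:10]2>>O=[C:4]=[O:8].C[c:5]1[cH:6][cH:9][cH:10][c:2](Cl)[c:3]1C=O` run?

C2 carries the chlorine atom and is bonded to the carbonyl carbon C4, to C3 and to C10. C3 bears the aldehyde group and is double-bonded to C5, which bears the methyl group. C6 carries one hydrogen and is bonded to the ester oxygen O8, to C5 and to C9, and C9 is double-bonded to C10. C4 and O8 thus make up the lactone bridge between C2 and C6. Two bonds break, C2-C4 and C6-O8. The step drawn here, read from left to right, is a retro-Diels-Alder loss of carbon dioxide from the bicyclic adduct of a 2-pyrone and an alkyne.

From the structures one would expect the two breaking bonds to behave differently. The forecaster reasoned that O8 could carry negative charge in a carboxylate-like fragment. It reasoned that stretching C6-O8 would develop delocalized positive character at C6, with a double bond on either side. The forecaster thought the carbonyl carbon C4 would be a poor leaving partner until the oxygen side had loosened. It concluded that C6-O8 would change ahead of C2-C4, and it expected both changes to fall in one stage. The forecaster argued that the strongly stabilized product side should keep the transition state from being late, and it judged that the transition state would be central. For the barrier, the forecaster reasoned that the forming ring and the positive character at C6 should help, and it thought the aldehyde group on C3 should hold the barrier back somewhat.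

Now to the calculation. What follows is electronic energy at B3LYP-D3(BJ)/def2-SVP in the gas phase wherever nothing else is named, with each barrier counted from the minimum at the reactant end of the path. Bond orders are Wiberg bond orders in the IAO basis.

Where does the transition state lie? The transition state comes at 36% of the stretch of the path in which the bonds change. Look at C2-C4 and C6-O8 at the saddle point: 36% into the stretch of the path in which the bonds change, the electronic energy at B3LYP-D3(BJ)/def2-SVP in the gas phase stands at 16.1 kcal/mol above the minimum at the reactant end of the path; C2-C4 is 1.82 Å long (bond order 0.57), C6-O8 is 1.88 Å long (0.47). On its position, the blind forecast that the transition state would be central holds: the two breaking bonds have made 41% of their change in bond order at the transition state, on average: by that measure (under 40% early, over 60% late) it is central; where it lies on the way, in per cent of the stretch, is another measure.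

How high is the climb? The calculation gives a 20.7 kcal/mol barrier in electronic energy above the minimum at the reactant end of the path at ωB97M-V/def2-TZVP//B3LYP-D3(BJ)/def2-SVP in the gas phase. The path itself has a 16.1 kcal/mol barrier in electronic energy above the minimum at the reactant end of the path at B3LYP-D3(BJ)/def2-SVP in the gas phase. The blind forecast of 27.0 kcal/mol for the barrier in electronic energy above the minimum at the reactant end of the path at B3LYP-D3(BJ)/def2-SVP in the gas phase lies 10.9 kcal/mol over the calculated value.

Do the two bonds change together or one after the other? C6-O8 reaches half of its change at 38% of the stretch of the path in which the bonds change, and C2-C4 reaches half of its change at 47% of that stretch. The blind forecast that C6-O8 would change before C2-C4 along the path has the numbers leaning in its favour: they put C6-O8 ahead, though not by enough on every measure for a firm call. For the shape of the path, the forecast that the path would run in one stage holds: the path runs in one stage.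

Next, look again at C2-C4 and C6-O8: 75% into the stretch of the path in which the bonds change, the electronic energy at B3LYP-D3(BJ)/def2-SVP in the gas phase stands at 5.2 kcal/mol below the minimum at the reactant end of the path; C2-C4 is 2.19 Å long (bond order 0.17), C6-O8 is 2.15 Å long (0.09). The point at 75% of that stretch is not the path's end: its energy stands 49.1 kcal/mol above the minimum at the product end of the path. The step has a reaction energy of -54.3 kcal/mol in electronic energy between the minima at the two ends of the path at B3LYP-D3(BJ)/def2-SVP in the gas phase.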